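`C[CH2:5][CH2:4][Se@:7](C)=[O:2]`

Start with the bonds to be made and broken, H5-O2, H5-C5 and C4-Se7, and find them in the reaction as drawn: `C[CH2:5][CH2:4][Se@:7](C)=[O:2]>>C[CH:5]=[CH2:4].C[Se:7][OH:2]`. The step drawn here, read from left to right, is a selenoxide syn elimination.

What do you have on the left? One neutral molecule, `C[CH2:5][CH2:4][Se@:7](C)=[O:2]`, with no formal charge anywhere in the drawing. Its selenium, Se7, carries a methyl group, the oxygen O2 through a double bond, and a propyl chain through C4, and the drawing marks Se7 as a stereocentre. Now walk along that chain. C4 is a methylene carbon bonded to Se7 and to C5. C5 is also a methylene carbon: it carries the terminal methyl group of the chain, the named hydrogen H5 and one unnamed hydrogen. O2 is bonded to Se7 alone, and H5 to C5 alone.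

So which atoms do you watch? Five of them: O2, Se7, C4, C5 and H5. Neither methyl group has a bond that changes.

What has to happen to those atoms? H5-O2 forms. H5-C5 breaks. C4-Se7 breaks. That makes one bond formed and two broken, and C5-C4 rises to a double bond while Se7-O2 drops to a single bond. One molecule on the left gives two on the right.

What is new in them? In `[CH2:4]=[CH:5]C`, propene, the new double bond joins C5 and C4: C4 is now a terminal methylene, and C5 bears the methyl group and one hydrogen. In `C[Se:7][OH:2]`, Se7 bears its methyl group and O2, and O2 now bears the former H5.

In this class one molecule passes through the saddle point; level, geometries and harmonic frequencies: B3LYP-D3(BJ)/def2-SVP, gas phase; both barriers count from the reactant at its lowest located minimum. The energy that vibrations keep at absolute zero, the zero-point energy, differs between starting point and saddle point: that difference is added. The barrier goes from 18.7 kcal/mol in electronic energy to 15.1 kcal/mol with zero-point energy: by -3.6 kcal/mol. 69 reactions of the class are counted: their median correction is -3.6 kcal/mol, and four of five run from -3.9 kcal/mol to -3.3 kcal/mol. Among these reactions a correction of -3.6 kcal/mol brought the electronic barrier to the one with zero-point energy, within a margin of 0.3 kcal/mol, in at least four cases in five. Here: 15.1 kcal/mol with the median correction, 15.1 kcal/mol by the calculation: 0.0 kcal/mol apart, inside the margin.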